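`COC(=O)C[N+:4](=[CH2:2])[O-:3].CC[C:1](C)=[CH2:6]`

The ring in which the bonds change holds five atoms: C2, N4 and O3 of `COC(=O)C[N+:4](=[CH2:2])[O-:3]`, and C1 and C6 of the alkene `CC[C:1](C)=[CH2:6]`. As drawn, the reaction is `COC(=O)C[N+:4](=[CH2:2])[O-:3].CC[C:1](C)=[CH2:6]>>CC[C@:1]1(C)[CH2:2][N:4](CC(=O)OC)[O:3][CH2:6]1`. Two bonds form, C2-C1 and O3-C6, while C2-N4 drops to a single bond and C1-C6 drops to a single bond. The partner in the second member of the pair is `CO[C:1](C)=[CH2:6]`, and the dipole stays the same. One group differs: the ethyl group on C1 gives way to a methoxy group, while the methyl group on C1 and the methylene end C6 stay in place. The varied group stands directly on C1, an atom that gains a bond in this step. What does the exchange do to the barrier? Which of the two forming bonds responds at the transition state, and what happens to the charges on the alkene carbons? Where does each path end?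

Unless the sentence names something else, read every energy as electronic energy at ωB97M-V/def2-TZVP on geometries from B3LYP-D3(BJ)/def2-SVP in the gas phase and every barrier as measured from the separated molecules. In the calculation, going from the ethyl member to the methoxy member raises the barrier in electronic energy above the separated molecules at ωB97M-V/def2-TZVP//B3LYP-D3(BJ)/def2-SVP in the gas phase by 5.7 kcal/mol, from 16.3 kcal/mol to 22.0 kcal/mol.

Now the two saddle points. By bond order is meant the Wiberg bond order in the IAO basis, by charge the IAO charge, at B3LYP-D3(BJ)/def2-SVP. The transition state of the ethyl member is early, and the transition state of the methoxy member is central. The varied group stands on C1, and the bond to examine next is C2-C1, the one that this carbon forms to the dipole. In the optimised structures, C2-C1 at the transition state of the ethyl member, 2.16 Å, is longer than that bond at the transition state of the methoxy member, 2.10 Å. The other forming bond joins O3 to the methylene end C6, on the neighbouring carbon. That bond and the dipole atoms C2 and O3 come next: the two members are about the same in the O3-C6 distance, the charge on C2 and the charge on O3, all at the transition state. Attention then moves to the charges on the alkene carbons. On the carbon that bears the varied group, the charge on C1 at the transition state of the methoxy member, 0.17 e, is more positive than that at the transition state of the ethyl member, -0.01 e. At the methylene end, the charge on C6 at the transition state of the methoxy member, -0.27 e, is more negative than that at the transition state of the ethyl member, -0.23 e.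

Each path ends in a ring: `CC[C@@:1]1(C)[CH2:6][O:3][N:4](CC(=O)OC)[CH2:2]1` for the ethyl member and `COC(=O)C[N:4]1[CH2:2][C@@:1](C)(OC)[CH2:6][O:3]1` for the methoxy member. For the whole step, the reaction energy in electronic energy between the separate, relaxed molecules of the two sides at ωB97M-V/def2-TZVP//B3LYP-D3(BJ)/def2-SVP in the gas phase for the ethyl member, -35.5 kcal/mol, is lower than that for the methoxy member, -29.9 kcal/mol. With the functional of the geometries, the barrier in electronic energy above the separated molecules at B3LYP-D3(BJ)/def2-SVP in the gas phase for the methoxy member, 15.1 kcal/mol, is higher than that for the ethyl member, 10.5 kcal/mol. Does the C2-C1 distance at the transition state go along with the barrier here? In this pair the lower barrier in electronic energy above the separated molecules at ωB97M-V/def2-TZVP//B3LYP-D3(BJ)/def2-SVP in the gas phase goes with the longer C2-C1 distance at the transition state.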